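`[CH:3]#[N+:8][S-:4].C[C:9](c1cccs1)=[O:6]`

Start with the bonds. You have two to make, C3-O6 and S4-C9, and you can read both straight off the drawing: `[CH:3]#[N+:8][S-:4].C[C:9](c1cccs1)=[O:6]>>C[C@:9]1(c2cccs2)[S:4][N:8]=[CH:3][O:6]1`.

What has to break? In the drawing no atom loses a partner, yet C3-N8 is drawn triple on the left and double on the right, and O6-C9 drops to a single bond.

Now take the partners one at a time. The first is `[CH:3]#[N+:8][S-:4]`, a short chain: C3 carries its hydrogen and is triple-bonded to N8, N8 bears the formal positive charge, and S4 at the other end bears the formal negative charge. The second is `C[C:9](c1cccs1)=[O:6]`, a ketone: C9 holds a methyl group and a thiophene ring and is double-bonded to O6.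

Pair up the atoms and you get C3 to O6 and S4 to C9. You can check that in `C[C@:9]1(c2cccs2)[S:4][N:8]=[CH:3][O:6]1`, where the way round the ring runs C9, S4, N8, C3, O6 and back to C9. That product carries a five-membered ring. N8 keeps S4 and C3 as its neighbours, and the formal charges on N8 and S4 are gone from the drawing. C9 now holds four different groups.

As drawn, from left to right, this step is a 1,3-dipolar cycloaddition of a nitrile sulfide to a carbonyl group.

You have the structures, so here are the conventions for the numbers. Energies are given in electronic energy at B3LYP-D3(BJ)/def2-SVP in the gas phase and a barrier is counted from the complex of the two partners, unless something else is named. For the bonds, charges are IAO charges and bond orders are Wiberg bond orders in the IAO basis.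

Now follow the path from the reactant end, and put your eye on C3-O6 and S4-C9: 3% into the stretch of the path in which the bonds change, the electronic energy at B3LYP-D3(BJ)/def2-SVP in the gas phase stands at 5.4 kcal/mol above the complex of the two partners; C3-O6 is 2.37 Å long (bond order 0.05), S4-C9 is 3.03 Å long (0.06).

Where does the transition state lie? The transition state comes at 35% of the stretch of the path in which the bonds change.

How far have the forming bonds come there? The two forming bonds have made 32% of their change in bond order at the transition state, on average: by that measure (under 40% early, over 60% late) it is early; where it lies on the way, in per cent of the stretch, is another measure.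

How high is that transition state? The calculation gives a barrier of 12.9 kcal/mol in electronic energy above the complex of the two partners at B3LYP-D3(BJ)/def2-SVP in the gas phase. Beside it stands a barrier of 15.5 kcal/mol in electronic energy above the complex of the two partners at ωB97M-V/def2-TZVP//B3LYP-D3(BJ)/def2-SVP in the gas phase.

Along the path the bonds change in one stage.

Look once more at C3-O6 and S4-C9: 96% into the stretch of the path in which the bonds change, the electronic energy at B3LYP-D3(BJ)/def2-SVP in the gas phase stands at 14.7 kcal/mol below the complex of the two partners; C3-O6 is 1.37 Å long (bond order 1.03), S4-C9 is 2.12 Å long (0.79).

From the point at 96% of that stretch the energy has 5.3 kcal/mol yet to fall to the minimum at the product end of the path. The step as a whole has a -20.0 kcal/mol reaction energy in electronic energy between the minima at the two ends of the path at B3LYP-D3(BJ)/def2-SVP in the gas phase. B3LYP-D3(BJ)/def2-SVP puts this step's reaction energy too high: on the same geometries ωB97M-V/def2-TZVP gives -28.8 kcal/mol.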